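Two bonds have to break in `C[C@@:6]1(c2ccc(C(F)(F)F)cc2)[CH:5]=[CH:1][CH2:7][S:2]1(=O)=O>>C/[C:6](c1ccc(C(F)(F)F)cc1)=[CH:5]/[CH:1]=[CH2:7].O=[S:2]=O`: C6-S2 and C7-S2. None forms. C6-C5 rises to a double bond, C1-C7 rises to a double bond, and C5-C1 drops to a single bond. The reactant is a five-membered ring. S2 carries two oxygens and leaves with them, and C6 carries a methyl group and a phenyl ring with a trifluoromethyl group. The step drawn here, read from left to right, is a cheletropic loss of sulfur dioxide from a 3-sulfolene to a diene.

How high is the saddle point between these two ends? And what does one quoted barrier stand for: which kind of energy, counted from which point?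

The height comes first. Unless something else is named, an energy here is an electronic energy at ωB97M-V/def2-TZVP on geometries from B3LYP-D3(BJ)/def2-SVP in the gas phase, and a barrier is counted from the reactant at its lowest located minimum. The calculation gives the step a barrier of 32.1 kcal/mol in electronic energy above the reactant at its lowest located minimum at ωB97M-V/def2-TZVP//B3LYP-D3(BJ)/def2-SVP in the gas phase.

What becomes of that number once the bare electronic energy gives way to quantities that hold the vibrations of the molecule? Going from electronic energy to electronic energy with zero-point energy at B3LYP-D3(BJ)/def2-SVP in the gas phase lowers the barrier, counted from the reactant at its lowest located minimum, by 2.2 kcal/mol. The step then shows a barrier of 29.9 kcal/mol in electronic energy with zero-point energy above the reactant at its lowest located minimum at ωB97M-V/def2-TZVP//B3LYP-D3(BJ)/def2-SVP in the gas phase.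

And the enthalpy? Going from electronic energy to enthalpy at B3LYP-D3(BJ)/def2-SVP in the gas phase lowers the barrier, counted from the reactant at its lowest located minimum, by 1.7 kcal/mol. The computed step has a barrier of 30.4 kcal/mol in enthalpy above the reactant at its lowest located minimum at ωB97M-V/def2-TZVP//B3LYP-D3(BJ)/def2-SVP in the gas phase.

Where does the free energy place the saddle point? Going from electronic energy to free energy (harmonic, 1 atm) at B3LYP-D3(BJ)/def2-SVP in the gas phase lowers the barrier, counted from the reactant at its lowest located minimum, by 3.3 kcal/mol. For the step itself, this kind of energy comes to a barrier of 28.8 kcal/mol in free energy (harmonic, 1 atm) above the reactant at its lowest located minimum at ωB97M-V/def2-TZVP//B3LYP-D3(BJ)/def2-SVP in the gas phase.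

How are the soft vibrations treated? The treatment of low modes after Grimme places the entropy of each vibration between that of a harmonic oscillator and that of a free rotor, the softer the vibration the closer to the rotor, while zero-point energy and enthalpy stay harmonic. With that treatment the step has a barrier of 28.9 kcal/mol in free energy (low modes after Grimme, 1 atm) above the reactant at its lowest located minimum at ωB97M-V/def2-TZVP//B3LYP-D3(BJ)/def2-SVP in the gas phase.

What does the choice of standard state do? The harmonic treatment at the other standard state gives a barrier of 28.8 kcal/mol in free energy (harmonic, 1 M) above the reactant at its lowest located minimum at ωB97M-V/def2-TZVP//B3LYP-D3(BJ)/def2-SVP in the gas phase. The treatment after Grimme at that standard state gives a barrier of 28.9 kcal/mol in free energy (low modes after Grimme, 1 M) above the reactant at its lowest located minimum at ωB97M-V/def2-TZVP//B3LYP-D3(BJ)/def2-SVP in the gas phase.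

From where is all of this counted? Each barrier so far shares the zero named at the outset. One molecule enters the step, and the path has a minimum at its reactant end, which is a starting point of its own. Counted from there, the step has a barrier of 31.8 kcal/mol in electronic energy above the minimum at the reactant end of the path at ωB97M-V/def2-TZVP//B3LYP-D3(BJ)/def2-SVP in the gas phase.

Where does the step lead? The step has a 10.2 kcal/mol reaction energy in electronic energy between the minima at the two ends of the path at ωB97M-V/def2-TZVP//B3LYP-D3(BJ)/def2-SVP in the gas phase. The same step has a -1.2 kcal/mol reaction energy in electronic energy between the minima at the two ends of the path at B3LYP-D3(BJ)/def2-SVP in the gas phase.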